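Student: What sits on the reacting atoms of this step, and which bonds are new or gone once the two molecules have become one?

Tutor: Start with the groups on the reacting atoms, as the labels show them in the drawing: `CO[B:4](OC)[CH2:5]/[CH:3]=[CH:6]\C.FC(F)(F)[CH:1]=[O:2]>>CO[B:4](OC)[O:2][C@H:1](C(F)(F)F)[C@H:6](C)[CH:3]=[CH2:5]`.

As drawn, from left to right, this step is an allylboration of an aldehyde.

On the left stand two molecules. One is the dimethyl ester of a butenylboronic acid: B4 carries two methoxy groups and the methylene carbon C5. C5 is joined to C3, and C3 is double-bonded to C6, which bears a methyl group. That methyl group and C5 are drawn cis across the double bond. The other molecule is trifluoroacetaldehyde: C1 carries one hydrogen and a trifluoromethyl group, and it is double-bonded to O2.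

On the right stands a single molecule, a borate ester. Its boron, B4, is bound to three oxygens: those of the two methoxy groups and O2. O2 is joined to C1, and C1 is joined to C6. C6 carries the methyl group, one hydrogen and C3, and C3 is part of a terminal alkene with C5 as its methylene end.

Two bonds are new. C6-C1 forms between the methyl-bearing alkene carbon and the aldehyde carbon, and B4-O2 forms between boron and the aldehyde oxygen. One bond is gone: C5-B4 breaks. In the drawing, O2-C1 drops to a single bond, C6-C3 drops to a single bond, and C3-C5 rises to a double bond. In the product, C1 and C6 are neighbouring stereocentres, each drawn with a defined configuration.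

By reaction energy is meant the difference between the separate, relaxed molecules of the two sides; the geometries come from B3LYP-D3(BJ)/def2-SVP and stay the same at both levels; the energies are electronic, in the gas phase.

This step's reaction energy reads -54.8 kcal/mol at B3LYP-D3(BJ)/def2-SVP and -52.8 kcal/mol at ωB97M-V/def2-TZVP; the shift is +2.0 kcal/mol.

Over 98 counted steps of this class, shifts run from +0.6 kcal/mol to +2.9 kcal/mol in eight cases of ten, with a median of +2.0 kcal/mol; among those counted, this step lies inside that span.

With a further step of this class in hand, the class's rule gives that step's reaction energy at ωB97M-V/def2-TZVP as the one at B3LYP-D3(BJ)/def2-SVP plus 2.0 kcal/mol, give or take 1.4 kcal/mol, as far as that span reaches from the median; the margin is on the shift between the two levels alone, not on how accurate either level is.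

Worked on this step, -54.8 kcal/mol plus 2.0 kcal/mol makes -52.8 kcal/mol: the value at ωB97M-V/def2-TZVP, to the tenth.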